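A forecaster with only the drawing to go on would start at the silicon. The drawing is `C/[N:3]=[CH:2]/[CH:6]=[CH:9]\[O:5][SiH:8](C)C>>C[N:3](/[CH:2]=[CH:6]\[CH:9]=[O:5])[SiH:8](C)C`.

The step drawn here, read from left to right, is a 1,5-shift of a silyl group from oxygen to nitrogen.

Si8 carries two methyl groups and a hydrogen. On the left of the arrow it is bonded to O5, and the chain runs from O5 through C9, C6 and C2 to N3. N3 carries a methyl group on both sides of the arrow, and C2, C6 and C9 each carry one hydrogen. No atom leaves and none joins, so the two sides have the same formula. Reading across the arrow, N3-Si8 forms and O5-Si8 breaks. N3-C2 drops to a single bond and C2-C6 rises to a double bond. C6-C9 drops to a single bond and C9-O5 rises to a double bond. Each side has two drawn double bonds along the chain: N3-C2 and C6-C9 on the left, C2-C6 and C9-O5 on the right.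

The forecaster reasoned that silicon could take on a fifth neighbour with ease. It pictured a cyclic arrangement with the silicon bridging O5 and N3. It mistakenly assumed that the incoming nitrogen and the departing oxygen would take the two apical positions of a trigonal bipyramid, though in a ring this small only one of them can be apical at a time. The forecaster thought this arrangement would be stabilising, and it expected that to help the barrier. Two costs should still stand against that help. The conjugated chain would have to be pulled into a cisoid, partly twisted shape. The strong silicon-oxygen bond would have to be loosened a good deal. The forecaster reasoned that these two costs would fix the height of the climb. The forecaster argued that silicon with five neighbours should give a rather symmetric transition state. It concluded that the transition state would be central. Both partial bonds should come out close in length, with the breaking oxygen-silicon bond equal to the forming nitrogen-silicon bond or slightly shorter.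

Now to the computed structure. The calculation locates a saddle point with a single imaginary frequency of 104i cm-1. One distance to watch is O5-Si8 at 1.72 Å at the reactant end of the path. Next along the path comes O5-Si8 at 1.86 Å at the transition state. The forecast of 2.05 Å for O5-Si8 came out 0.19 Å too long.

On the nitrogen side, the optimised structure has N3-Si8 at 2.04 Å. The forecast of 2.10 Å for N3-Si8 came out 0.06 Å too long, which counts as a hit. The path finishes with N3-Si8 at 1.84 Å at the product end of the path.

Distances are one measure, and bond orders are another. The bond orders are of Wiberg's kind, in the IAO basis and the charges are IAO charges. Silicon holds on to its two partners with N3-Si8 with a bond order of 0.49 at the transition state and O5-Si8 with a bond order of 0.50. Starting from nitrogen, the chain has N3-C2 with a bond order of 1.60 and C2-C6 with a bond order of 1.27. Towards oxygen come C6-C9 with a bond order of 1.49 and C9-O5 with a bond order of 1.34.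

How far have the two silicon bonds come? N3-Si8 stands at 62% of its change in bond order. O5-Si8 stands at 37% of its change in bond order. At the transition state, N3-Si8 is further along than O5-Si8. The motion over the saddle point can be split between the same two bonds. N3-Si8 makes up 62% of the stretching of the two forming and breaking bonds in the imaginary mode, and O5-Si8 makes up 38% of the stretching of the two forming and breaking bonds in the imaginary mode. The structure as a whole has a synchronicity of 0.75 at the transition state. The two forming and breaking bonds have made 49% of their change in bond order on average at the transition state. The blind forecast that the transition state would be central holds: the transition state is central.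

What do the charges do as the silicon moves across? On the silicon itself the path has Si8 with a charge of 1.15 e at the reactant end of the path, then Si8 with a charge of 1.09 e at the transition state. On the oxygen the pair is O5 with a charge of -0.53 e at the reactant end of the path and O5 with a charge of -0.48 e at the transition state. On the nitrogen it is N3 with a charge of -0.28 e at the reactant end of the path and N3 with a charge of -0.27 e at the transition state.

That leaves the energy, which is what a chemist planning around this step wants to see. Unless something else is named, an energy here is an electronic energy at B3LYP-D3(BJ)/def2-SVP in the gas phase, and a barrier is counted from the minimum at the reactant end of the path. Across the whole step the calculation has a reaction energy in electronic energy between the minima at the two ends of the path at B3LYP-D3(BJ)/def2-SVP in the gas phase that comes to -0.8 kcal/mol.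

How high is the climb between those two ends? One check on the method is a 1.4 kcal/mol barrier in electronic energy above the minimum at the reactant end of the path at PBE0-D3(BJ)/def2-SVP//B3LYP-D3(BJ)/def2-SVP in the gas phase. A second is a 4.5 kcal/mol barrier in electronic energy above the minimum at the reactant end of the path at B3LYP/6-31G(d)//B3LYP-D3(BJ)/def2-SVP in the gas phase. A third is a 4.5 kcal/mol barrier in electronic energy above the minimum at the reactant end of the path at M06-2X/6-311+G(d,p)//B3LYP-D3(BJ)/def2-SVP in the gas phase.

A continuum around the molecule is worth a look as well. Going from the gas phase to the SMD (solvation model based on density) continuum model of toluene at B3LYP-D3(BJ)/def2-SVP, in electronic energy, moves the barrier, counted from the reactant at its lowest located minimum, by 0.7 kcal/mol, which counts as about the same. Going from the gas phase to the SMD (solvation model based on density) continuum model of acetonitrile at B3LYP-D3(BJ)/def2-SVP, in electronic energy, lowers the barrier, counted from the reactant at its lowest located minimum, by 1.7 kcal/mol.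

The reference figure for the step is a 3.6 kcal/mol barrier in electronic energy above the minimum at the reactant end of the path at B3LYP-D3(BJ)/def2-SVP in the gas phase. The blind forecast of 22.0 kcal/mol for the barrier in electronic energy above the minimum at the reactant end of the path at B3LYP-D3(BJ)/def2-SVP in the gas phase came out 18.4 kcal/mol too high.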